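`CC(=O)O[C:3](=[CH2:4])[CH-:7][N+:6](C)=[CH2:8]>>CC(=O)O[C:3]1=[CH:7][N:6](C)[CH2:8][CH2:4]1`

`CC(C)(C)O[C:3](=[CH2:4])[CH-:7][N+:6](C)=[CH2:8]>>CC(C)(C)O[C:3]1=[CH:7][N:6](C)[CH2:8][CH2:4]1`

The two reactions shown share their class: either one, taken from left to right as drawn, is a 1,5-electrocyclisation of a C-vinyl azomethine ylide.

One group is swapped: the acetoxy member has an acetoxy group on C3 where the tert-butoxy member has a tert-butoxy group, each attached through its oxygen. On the left-hand side of both stands an open chain: methylene C4 is double-bonded to C3, C3 is singly bonded to C7, which has the formal minus charge, and C7 is bonded to N6, which has the formal plus charge, a methyl group and a double bond to methylene C8. On the right-hand side of both stands a neutral five-membered ring of C3, C7, N6, C8 and C4. C8-C4 forms and closes the ring; no bond breaks. Drawn bond orders change too: C3-C4 drops to a single bond, N6-C8 drops to a single bond, and C7-C3 rises to a double bond. The formal charges on C7 and N6 are gone. The changed group stands on C3 on both sides, directly on an atom whose bonds change. On the left, C3 is the alkene carbon between C4 and C7; on the right, it is the ring carbon of the C7-C3 double bond, next to C4, one end of the new bond.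

Reaction energies are ranked with their signs, the more negative being the lower, and not ranked at 1.0 kcal/mol or less apart; a reaction energy is, for both members, the difference between the reactant and the product, each at its lowest located minimum, left-hand side subtracted from right-hand side; only the level changes; the reaction energies stay electronic and in the gas phase; at neither level is a structure relaxed again: reactants and products stand as optimised at B3LYP-D3(BJ)/def2-SVP.

The acetoxy member has a reaction energy of -38.5 kcal/mol at B3LYP/def2-SVP, the tert-butoxy member one of -36.2 kcal/mol: a difference of 2.3 kcal/mol, and the acetoxy member lies lower.

At B3LYP-D3(BJ)/def2-SVP, -37.2 kcal/mol is computed as the reaction energy of the acetoxy member, -35.6 kcal/mol as that of the tert-butoxy member; the difference comes to 1.6 kcal/mol, and the lower value belongs to the acetoxy member.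

The difference, the tert-butoxy member's reaction energy less the acetoxy member's, is what a formal exchange would cost or give: the tert-butoxy member's reaction forwards together with the acetoxy member's backwards.

As the level changes, the acetoxy member's reaction energy shifts by +1.3 kcal/mol, the tert-butoxy member's by +0.6 kcal/mol: the difference goes from +2.3 kcal/mol to +1.6 kcal/mol, a change of 0.7 kcal/mol.

For this class the count runs over 122 pairs, which draw on 78 reactions: signs aside, the median is 0.6 kcal/mol for a reaction energy's shift and 0.2 kcal/mol for a difference's change, and 0.7 kcal/mol bounds the change in eight pairs out of ten; of 107 pairs with a lower member at B3LYP/def2-SVP, that member is still the lower at B3LYP-D3(BJ)/def2-SVP in 105, the other one in none, and the call is too close in 2; this pair is part of that count.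

For a pair of the class that was not counted, the difference at B3LYP/def2-SVP serves as the estimate at B3LYP-D3(BJ)/def2-SVP, to within 0.7 kcal/mol eight times out of ten; the ranking is kept in 105 of 107 ranked pairs; single reaction energies are shifted at least twice as much, 0.6 kcal/mol against 0.2 kcal/mol in the median; the accuracy of either level is not what these counts test.

Held against that rule, this pair's difference changes by 0.7 kcal/mol, within the rule's 0.7 kcal/mol; at B3LYP/def2-SVP as at B3LYP-D3(BJ)/def2-SVP, the lower reaction energy belongs to the acetoxy member.

How often such an estimate holds was counted on some computed cases of the class; for further cases it may hold less often.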